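Read the drawing with care before trusting any number: `C1[CH:4]=[CH:7][CH:9]=[CH:6]1.CC[C:5](C(=O)OC)=[CH2:3]>>CC[C@@:5]1(C(=O)OC)[C@@H:6]2C[C@@H:4]([CH:7]=[CH:9]2)[CH2:3]1`. C5 carries an ethyl group and a methoxycarbonyl group, and C3 beside it is a methylene end. In the five-membered ring of the other partner, C4 and C6 each stand next to the ring's methylene carbon, with C7 and C9 between them.

The step drawn here, read from left to right, is a Diels-Alder reaction.

Two bonds must form, C4-C3 and C6-C5. C7-C9 rises to a double bond, and C4-C7, C9-C6 and C3-C5 each drop to a single bond. The saddle point of this step is exo, and its reacting atoms form a ring of six.

What has to be known before anyone quotes a barrier for it? Which kind of energy, counted from what, at which level, in which medium? One saddle point can carry several numbers, all of them correct, so each choice has to be named. For a start, unless the sentence names something else, read every energy as electronic energy at ωB97M-V/def2-TZVP on geometries from B3LYP-D3(BJ)/def2-SVP in the gas phase and every barrier as measured from the separated molecules. The calculation finds a barrier of 13.7 kcal/mol at ωB97M-V/def2-TZVP//B3LYP-D3(BJ)/def2-SVP in the gas phase, in electronic energy, above the separated molecules.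

Is that figure a property of the saddle point alone, or does it depend on the method that prices it? Keep the structures fixed and change the method: with the saddle point and the minima on both sides kept as optimised at B3LYP-D3(BJ)/def2-SVP, the barrier in electronic energy above the separated molecules in the gas phase comes to 7.5 kcal/mol at B3LYP-D3(BJ)/def2-SVP, 13.4 kcal/mol at M06-2X/def2-TZVP, 13.6 kcal/mol at ωB97X-D/6-311+G(d,p), 11.3 kcal/mol at ωB97X-D/def2-SVP and 13.7 kcal/mol at ωB97M-V/def2-TZVP. What does each change amount to, set against the level that produced the geometries? Take the methods one at a time. First, in electronic energy in the gas phase, the change from B3LYP-D3(BJ)/def2-SVP to M06-2X/def2-TZVP//B3LYP-D3(BJ)/def2-SVP raises the barrier, counted from the separated molecules, by 5.9 kcal/mol. Next, in electronic energy in the gas phase, the change from B3LYP-D3(BJ)/def2-SVP to ωB97X-D/6-311+G(d,p)//B3LYP-D3(BJ)/def2-SVP raises the barrier, counted from the separated molecules, by 6.1 kcal/mol. Then, in electronic energy in the gas phase, the change from B3LYP-D3(BJ)/def2-SVP to ωB97X-D/def2-SVP//B3LYP-D3(BJ)/def2-SVP raises the barrier, counted from the separated molecules, by 3.8 kcal/mol.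

One question remains open on the barrier: does a surrounding continuum change it? Two continuum models were tried for each of two media. For the first medium, at B3LYP-D3(BJ)/def2-SVP, in electronic energy, a conductor-like polarizable continuum model of toluene in place of the gas phase moves the barrier, counted from the separated molecules, by 0.5 kcal/mol: the two values count as about the same. With the other model, at B3LYP-D3(BJ)/def2-SVP, in electronic energy, the SMD (solvation model based on density) continuum model of toluene in place of the gas phase raises the barrier, counted from the separated molecules, by 1.4 kcal/mol. For the second medium, at B3LYP-D3(BJ)/def2-SVP, in electronic energy, a conductor-like polarizable continuum model of acetonitrile in place of the gas phase moves the barrier, counted from the separated molecules, by 0.8 kcal/mol: the two values count as about the same. With the other model again, at B3LYP-D3(BJ)/def2-SVP, in electronic energy, the SMD (solvation model based on density) continuum model of acetonitrile in place of the gas phase raises the barrier, counted from the separated molecules, by 1.5 kcal/mol.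

And where does the step lead? The path ends with a reaction energy of -19.1 kcal/mol at B3LYP-D3(BJ)/def2-SVP in the gas phase, in electronic energy, between the minima at the two ends of the path. The calculation also reports a reaction energy of -24.1 kcal/mol at ωB97M-V/def2-TZVP//B3LYP-D3(BJ)/def2-SVP in the gas phase, in electronic energy, between the minima at the two ends of the path.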